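`CC(C)[C:5]1=[C:3](c2ccccc2)[O:1][C:7](=[O:4])[C:2]1=[O:8]`

A: The forecaster thought of one atom on seeing the structures: the ring carbonyl carbon C7, held between O1 and C2.

B: Which reaction?

A: This one: `CC(C)[C:5]1=[C:3](c2ccccc2)[O:1][C:7](=[O:4])[C:2]1=[O:8]>>CC(C)[C:5]([C:3](c1ccccc1)=[O:1])=[C:2]=[O:8].[C-:7]#[O+:4]`. The step drawn here, read from left to right, is a loss of carbon monoxide from a furan-2,3-dione to an alpha-oxoketene.

B: What does the drawing give us?

A: A ring of five atoms: O1, C7, C2, C5 and C3. C7 bears O4, C2 bears O8, C3 carries the phenyl group and C5 carries the isopropyl group. The bonds O1-C7 and C7-C2 break, and C7 leaves with O4.

B: Which of those two should go further at the transition state?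

A: The forecaster reasoned that C7-C2 would be a long and weak bond between two adjacent carbonyl carbons. It reasoned that the ketene developing on C2 would gain stabilization as soon as that bond began to lengthen. The forecaster judged O1-C7 to be a strong ester-type bond with partial double-bond character, and it reasoned that this bond would resist stretching. It expected C7-C2 to be stretched considerably further than O1-C7 at the transition state.

B: And the height of the barrier?

A: The forecaster reasoned that the phenyl group on C3 and the isopropyl group on C5 would help. It reasoned that breaking two sigma bonds to expel a small molecule would still carry an intrinsic cost.

B: What about the look of the transition state?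

A: The forecaster concluded that both bonds would be partly broken and that the transition state would be central.

B: Now the calculation. How high is the climb?

A: The level is ωB97X-D/def2-TZVP//B3LYP-D3(BJ)/def2-SVP in the gas phase and the energies are given in electronic energy, unless something else is named; a barrier is counted from the reactant at its lowest located minimum. On the geometries optimised at B3LYP-D3(BJ)/def2-SVP, the saddle point's and those of the minima on both sides, the barrier in electronic energy above the reactant at its lowest located minimum in the gas phase comes to 34.5 kcal/mol at B3LYP-D3(BJ)/def2-SVP, 33.8 kcal/mol at B3LYP/6-31G(d), 32.9 kcal/mol at M06-2X/6-311+G(d,p), 32.9 kcal/mol at ωB97M-V/def2-TZVP and 35.4 kcal/mol at ωB97X-D/def2-TZVP. The blind forecast of 33.0 kcal/mol for the barrier in electronic energy above the reactant at its lowest located minimum at ωB97X-D/def2-TZVP//B3LYP-D3(BJ)/def2-SVP in the gas phase came out 2.4 kcal/mol too low.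

B: And the two sides of the step?

A: The calculation arrives at a reaction energy in electronic energy between the separate, relaxed molecules of the two sides at ωB97X-D/def2-TZVP//B3LYP-D3(BJ)/def2-SVP in the gas phase that comes to 18.0 kcal/mol.

B: What happens at O1-C7?

A: The path begins with O1-C7 measuring 1.38 Å at the reactant end of the path. The optimised structure then has O1-C7 measuring 2.10 Å at the transition state. The forecast of 1.75 Å for O1-C7 came out 0.35 Å too short.

B: And the other breaking bond?

A: Its starting point is C7-C2 measuring 1.55 Å at the reactant end of the path. Next comes C7-C2 measuring 2.12 Å at the transition state. The forecast of 2.05 Å for C7-C2 came out 0.07 Å too short, which counts as a hit.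

B: What do the bond orders say?

A: Bond orders are Wiberg bond orders in the IAO basis and charges are IAO charges, at B3LYP-D3(BJ)/def2-SVP. The calculation finds O1-C7 with a bond order of 0.23 at the transition state and C7-C2 with a bond order of 0.33. At the transition state, C7-C2 is less advanced than O1-C7. The blind forecast that C7-C2 would be stretched considerably further than O1-C7 does not hold.

B: And the bonds around C2 and C3?

A: The optimised structure shows C2-C5 with a bond order of 1.44 at the transition state, C2-O8 with a bond order of 1.95 and O1-C3 with a bond order of 1.58.

B: How does the path run?

A: The path has a single stage, with a synchronicity of 0.89 at the transition state.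

B: How far has each breaking bond come?

A: O1-C7 has made 78% of its change in bond order at the transition state, and C7-C2 has made 63% of its change in bond order. On average the two breaking bonds stand at 71% of their change in bond order. The blind forecast that the transition state would be central does not hold: this is a late transition state.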